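Which bonds have to be made, and which broken, in `[CH:6]#[N+:9][CH2-:3].Clc1cccc(C[C:2]#[CH:8])c1>>Clc1cccc(C[C:2]2=[CH:8][CH:6]=[N:9][CH2:3]2)c1`? The step drawn here, read from left to right, is a 1,3-dipolar cycloaddition of a nitrile ylide to an alkyne. Read the labels and you find two new bonds on the product side: C6-C8 and C3-C2. And what is gone? Every pair of atoms bonded on the left stays bonded on the right, and what you lose is multiple bonding. C8-C2 is drawn triple on the left and double on the right, and the carbon-nitrogen triple bond of the ylide is drawn double on the right.

What are the molecules? On the left you have the ylide `[CH:6]#[N+:9][CH2-:3]`, a chain of C6, N9 and C3. C6 carries one hydrogen, N9 carries the formal positive charge, and C3 is a methylene end with the formal negative charge. Its partner, `[CH:8]#[C:2]Cc1cccc(Cl)c1`, is a terminal alkyne: C8 carries one hydrogen, and C2 carries a methylene group linked to a benzene ring, with a chlorine meta to that link. On the right stands `Clc1cccc(C[C:2]2=[CH:8][CH:6]=[N:9][CH2:3]2)c1`, a molecule drawn with formal charges nowhere. It holds a five-membered ring with one nitrogen. Start at C2 and you meet C8, C6, N9 and C3 in turn.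

One set of geometries, optimised at B3LYP-D3(BJ)/def2-SVP, serves both levels; by reaction energy is meant the difference between the separate, relaxed molecules of the two sides; the energies are electronic, in the gas phase. At B3LYP-D3(BJ)/def2-SVP this step's reaction energy is -93.3 kcal/mol; at ωB97M-V/def2-TZVP it is -95.8 kcal/mol; that is a shift of -2.5 kcal/mol. For this class (296 counted steps), the shift has a median of -2.9 kcal/mol, eight of ten from -4.5 kcal/mol to -2.2 kcal/mol; this step, one of those counted, lies inside that span. For a further step of this class, the reaction energy at ωB97M-V/def2-TZVP is estimated as the one at B3LYP-D3(BJ)/def2-SVP less 2.9 kcal/mol, with a margin of 1.6 kcal/mol (how far that span reaches from its median); what the margin covers is the shift's spread among the counted steps, not the error of either level. For this step the rule yields -93.3 kcal/mol less 2.9 kcal/mol, that is -96.2 kcal/mol, where ωB97M-V/def2-TZVP gives -95.8 kcal/mol; the difference, 0.4 kcal/mol, is inside the margin.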